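`COC(=O)c1cc[c:6]([N:8]=[N+:5]=[N-:3])[n:9]n1>>COC(=O)c1cc[c:6]2[n:8][n:5][n:3][n:9]2n1`

`c1cn[n:9][c:6]([N:8]=[N+:5]=[N-:3])c1>>c1cn[n:9]2[n:3][n:5][n:8][c:6]2c1`

One class holds both reactions shown: taken from left to right as drawn, either one is an azide-tetrazole ring closure.

One group is swapped between the two structures: the methoxycarbonyl member has a methoxycarbonyl group on a ring carbon, and the hydrogen member has a hydrogen on that carbon. Left-hand side, both members: a six-membered ring with two neighbouring nitrogens, N9 and an unlabelled one. C6 is the ring carbon next to N9 and carries an open azide chain, with N8 bound to C6, N5 in the middle and N3 as the free end. N5 is drawn with a plus charge and N3 with a minus charge.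

Right-hand side, both members: the azide chain is gone as an open chain, and a five-membered ring of C6, N8, N5, N3 and N9 stands in its place, sharing C6 and N9 with the six-membered ring. The new bond is N9-N3, which forms in both members. No bond is gone as drawn. C6-N8 gains double-bond character. The formal charges on N5 and N3 are absent on this side.

Position of the changed group, same on both sides: its carbon lies across the six-membered ring from C6, and the unlabelled nitrogen stands between that carbon and N9. So the group sits further off, neither on an atom whose bonds change nor next to one.

Reaction energies are ranked with their signs, the more negative being the lower, and not ranked at 1.0 kcal/mol or less apart; one definition serves both members: right-hand side less left-hand side, taken between the reactant and the product, each at its lowest located minimum; the four reaction energies are electronic energies, computed for the gas phase; reactants and products keep the structures optimised at B3LYP-D3(BJ)/def2-SVP, at whichever level their energy is computed.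

Taken at B3LYP/def2-SVP, the reaction energy is -3.4 kcal/mol in the methoxycarbonyl member's case and -4.8 kcal/mol in the hydrogen member's; the difference comes to 1.4 kcal/mol, and the lower value belongs to the hydrogen member.

The methoxycarbonyl member has a reaction energy of -4.1 kcal/mol at B3LYP-D3(BJ)/def2-SVP, the hydrogen member one of -5.4 kcal/mol: a difference of 1.3 kcal/mol, and the hydrogen member lies lower.

The hydrogen member's reaction energy less the methoxycarbonyl member's equals the energy of an exchange on paper, in which the hydrogen member's reaction runs forwards and the methoxycarbonyl member's backwards.

Putting B3LYP-D3(BJ)/def2-SVP in place of B3LYP/def2-SVP shifts the methoxycarbonyl member's reaction energy by -0.7 kcal/mol and the hydrogen member's by -0.6 kcal/mol; the difference was -1.4 kcal/mol and becomes -1.3 kcal/mol: a change of 0.1 kcal/mol.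

Within the class (447 counted pairs from 391 reactions), a pair's difference changes by a median of 0.1 kcal/mol, against 0.7 kcal/mol for a reaction energy alone, both as sizes; in eight pairs out of ten the change is 0.1 kcal/mol or less; 166 pairs can be ranked at B3LYP/def2-SVP, and at B3LYP-D3(BJ)/def2-SVP the ranking is unchanged in 159, reversed in none and lost, as too close, in 7; the pairs counted for the class include this pair.

In the case of one more pair from this class, take the difference at B3LYP-D3(BJ)/def2-SVP to be its value at B3LYP/def2-SVP: within 0.1 kcal/mol of that value eight times out of ten; the lower member stays the lower in 159 of 166 pairs that can be ranked; one reaction energy alone shifts by 0.7 kcal/mol in the median, at least double the 0.1 kcal/mol of a difference; agreement between the two settings is counted; the accuracy of either level is a separate matter.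

This pair: a change of 0.1 kcal/mol in the difference, within the 0.1 kcal/mol that covers eight pairs in ten; the ranking is the same both times: the hydrogen member lies lower at B3LYP/def2-SVP and at B3LYP-D3(BJ)/def2-SVP.

How often such an estimate holds was counted on some computed cases of the class; for further cases it may hold less often.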